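`[F:9][C:4][F:3].CC(C)(c1ccc(Cl)cc1)[C:8]#[CH:5]`

You have two bonds to make, C4-C5 and C4-C8, and no bond to break outright, in this reaction: `[F:9][C:4][F:3].CC(C)(c1ccc(Cl)cc1)[C:8]#[CH:5]>>CC(C)(c1ccc(Cl)cc1)[C:8]1=[CH:5][C@:4]1([F:9])[F:3]`. As drawn, from left to right, this step is an addition of a singlet carbene to an alkyne (a cyclopropene forms). What are the two molecules? On the left you have difluorocarbene, `[F:9][C:4][F:3]`. C4 is its one carbon atom; it carries F3 and F9, and those two single bonds are all it has as drawn. The drawing gives it no charge and no hydrogen. Beside it stands `[CH:5]#[C:8]C(C)(C)c1ccc(Cl)cc1`, a terminal alkyne. Look at its triple bond, C5-C8. What sits on each end? C5 carries one hydrogen. C8 carries a quaternary carbon, and that carbon holds two methyl groups and a benzene ring with a chlorine para to the point of attachment. None of the bonds in that benzene ring, in the methyl groups or to the chlorine changes as drawn. Now count the neighbours in the drawing: C4 has two, C5 has two and C8 has two. What is new in the product, `CC(C)([C:8]1=[CH:5][C:4]1([F:9])[F:3])c1ccc(Cl)cc1`? You find a three-membered ring of C4, C5 and C8, and C5-C8 drops to a double bond inside it. C4 now has four neighbours: F3, F9, C5 and C8. C5 has three: C4, C8 and its hydrogen. C8 has three as well: C4, C5 and the quaternary carbon. Geometries from B3LYP-D3(BJ)/def2-SVP; on them electronic energies in the gas phase, barriers from the separated molecules. +1.8 kcal/mol: by so much this step's barrier moves from M06-2X/def2-TZVP, 10.4 kcal/mol, to ωB97M-V/def2-TZVP, 12.2 kcal/mol. For that change the class's median is +1.6 kcal/mol over 30 steps computed alike; eight of ten lie between +0.9 kcal/mol and +1.8 kcal/mol; this step lies at the upper edge of that span. The barrier at M06-2X/def2-TZVP with the class's median added came within 0.7 kcal/mol of the barrier at ωB97M-V/def2-TZVP in eight of ten or more of these steps: allow for as much on a next step of the class. For this step too the sum came within the allowance: 12.0 kcal/mol, 0.2 kcal/mol from its barrier at ωB97M-V/def2-TZVP; without the median added the miss is 1.8 kcal/mol; this step is itself among the 30 steps counted.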